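`CC(=O)[N:7]=[S@@:9](C(F)(F)F)[CH2:5][C:6](C)=[CH2:1]`

The bonds to be made and broken, C1-N7 and C5-S9, stand in the labelled reaction `CC(=O)[N:7]=[S@@:9](C(F)(F)F)[CH2:5][C:6](C)=[CH2:1]>>CC(=O)[N:7]([CH2:1][C:6](C)=[CH2:5])[S:9]C(F)(F)F`. As drawn, from left to right, this step is a [2,3] rearrangement of an allyl sulfilimine to an N-allyl sulfenamide. The reactant `[CH2:1]=[C:6](C)[CH2:5][S@@:9](=[N:7]C(C)=O)C(F)(F)F` has S9 at its centre, and S9 carries three groups: the trifluoromethyl group, N7 by a bond drawn double, and a carbon chain through C5. S9 is drawn as a stereocentre with a defined configuration. N7 bears an acetyl group besides S9. C5 is a methylene joined to C6, and C6 carries a methyl group and a double bond to the methylene end C1. C1 is the third carbon of the chain counted from S9. In this step C1-N7 forms and C5-S9 breaks, while C1-C6 drops to a single bond and C6-C5 rises to a double bond. The nitrogen-sulfur bond, drawn double in the reactant, is drawn single in the product `[CH2:5]=[C:6](C)[CH2:1][N:7]([S:9]C(F)(F)F)C(C)=O`. There N7 bears the acetyl group, S9 and the new methylene C1, C5 is the new methylene end, and S9, now bonded to N7 and the trifluoromethyl group, is drawn as no stereocentre. Gas phase, electronic energies, barriers from the reactant at its lowest located minimum; the geometries come from B3LYP-D3(BJ)/def2-SVP. This step's barrier is 12.5 kcal/mol at B3LYP-D3(BJ)/def2-SVP and 22.6 kcal/mol at ωB97M-V/def2-TZVP: it moves by +10.1 kcal/mol. Eight of ten of the 70 steps of its class computed alike show a move between +9.0 kcal/mol and +12.0 kcal/mol, with a median of +10.6 kcal/mol: this step lies inside that span. For a next step computed alike expect the barrier at ωB97M-V/def2-TZVP within 1.6 kcal/mol of its barrier at B3LYP-D3(BJ)/def2-SVP plus the class's median: eight of ten or more of the steps counted came within the allowance. Left as they are, this step's two barriers are 10.1 kcal/mol apart; the sum with the median is 23.1 kcal/mol, 0.5 kcal/mol the distance left: within the allowance. The 70 steps counted include this step.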